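The chloro member and the fluoro member are drawn as `Cl[C:7]1=[CH:4][CH2:1][N:5]=[N:3][C@@H:6]1c1ccccc1>>Cl/[C:7]([CH:4]=[CH2:1])=[CH:6]/c1ccccc1.[N:5]#[N:3]` and `F[C:7]1=[CH:4][CH2:1][N:5]=[N:3][C@H:6]1c1ccccc1>>F/[C:7]([CH:4]=[CH2:1])=[CH:6]/c1ccccc1.[N:5]#[N:3]`. One class holds both reactions shown: taken from left to right as drawn, either one is a retro-Diels-Alder loss of dinitrogen from a 3,6-dihydropyridazine to a diene.

The single change between the two structures, handedness aside, is the halogen atom on C7: chlorine in the chloro member, fluorine in the fluoro member. They are drawn with opposite configurations at C6, but the hand is arbitrary: both enantiomers of a member have the same reaction energy. The left-hand side of each reaction is one molecule, a six-membered ring of C1, C4, C7, C6, N3 and N5, with a phenyl group on C6, a double bond between C4 and C7, and a double bond between N3 and N5. The right-hand side is two molecules: dinitrogen, made of N3 and N5, and an open-chain diene whose four chain carbons run C1, C4, C7, C6. Two bonds are gone, C1-N5 and C6-N3, and the ring is gone with them. C1-C4 rises to a double bond. C7-C6 rises to a double bond. C4-C7 drops to a single bond. N3-N5 rises to a triple bond. On the left-hand side the halogen atom stands on C7, an atom of both C4-C7 and C7-C6, and next to C6, which carries the bond to N3; C1 and N5 are further off. On the right-hand side it stands on C7 again, an inner carbon of the diene, next to the phenyl-bearing end C6.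

Either member's reaction energy is a difference between the separate, relaxed molecules of the two sides: right-hand side less left-hand side; what is compared throughout is the electronic reaction energy in the gas phase; the same structures, those optimised at B3LYP-D3(BJ)/def2-SVP, are used at both levels; reaction energies are ranked with their signs, the more negative being the lower, and not ranked at 1.0 kcal/mol or less apart.

The chloro member's reaction energy at M06-2X/def2-TZVP amounts to -39.8 kcal/mol, the fluoro member's to -41.9 kcal/mol; the difference comes to 2.1 kcal/mol, and the lower value belongs to the fluoro member.

At ωB97M-V/def2-TZVP the reaction energy of the chloro member is -38.0 kcal/mol and that of the fluoro member -40.0 kcal/mol: the fluoro member is lower in reaction energy by 2.0 kcal/mol.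

Subtracting the chloro member's reaction energy from the fluoro member's gives the energy of a formal exchange: the fluoro member's reaction forwards, the chloro member's backwards.

The shifts from M06-2X/def2-TZVP to ωB97M-V/def2-TZVP are +1.8 kcal/mol (the chloro member) and +1.9 kcal/mol (the fluoro member); the difference was -2.1 kcal/mol and becomes -2.0 kcal/mol: a change of 0.1 kcal/mol.

For this class the count runs over 315 pairs, which draw on 253 reactions: 0.3 kcal/mol is the median size of a difference's change, 1.2 kcal/mol that of a reaction energy's shift; in eight pairs out of ten the change is 0.6 kcal/mol or less; a lower member is named at M06-2X/def2-TZVP in 227 pairs; at ωB97M-V/def2-TZVP that member stays lower in 211, gives way in none, and the call is too close in 16; this pair is one of the pairs counted for the class.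

In the case of one more pair from this class, the difference at ωB97M-V/def2-TZVP can be put equal to the one at M06-2X/def2-TZVP, a rule that is off by 0.6 kcal/mol or less eight times out of ten; of the 227 ranked pairs the ranking survives in 211; one reaction energy alone shifts by 1.2 kcal/mol in the median, at least double the 0.3 kcal/mol of a difference; the accuracy of either level is not what these counts test.

In this pair the difference changes by 0.1 kcal/mol, within the rule's 0.6 kcal/mol; the ranking is the same both times: the fluoro member lies lower at M06-2X/def2-TZVP and at ωB97M-V/def2-TZVP.

How often such an estimate holds was counted on some computed cases of the class; for further cases it may hold less often.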